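In `C[C:4]#[CH:5]` the two ends of the triple bond are different: C4 carries the methyl group, and C5 carries a hydrogen atom of its own. In `c1cc([S:3][OH:6])ccn1` the sulfur atom S3 stands on a six-membered pyridine ring, at the ring carbon opposite the nitrogen, and it also carries O6, the oxygen that holds H6. The reacting atoms of this molecule form a short chain: S3, O6, H6.

One way to combine the two molecules is drawn in `C[C:4]#[CH:5].c1cc([S:3][OH:6])ccn1>>C[C:4](=[CH2:5])[S@:3](c1ccncc1)=[O:6]`: C4-S3 forms, C5-H6 forms and O6-H6 breaks, giving `[CH2:5]=[C:4](C)[S@@:3](=[O:6])c1ccncc1`. Here C4 bears both the methyl group and sulfur, and C5 is a methylene end with two hydrogens. The same starting molecules can also give `C/[CH:4]=[CH:5]/[S@@:3](=[O:6])c1ccncc1`: in this case C5-S3 forms, C4-H6 forms and O6-H6 breaks. C4 then bears the methyl group and the former H6, and C5 bears sulfur and its own hydrogen. On each route S3 goes to one alkyne carbon and H6 to the other, while O6 stays on sulfur. The ring and the methyl group are untouched in both products. The two routes go by the names sulfur at more substituted carbon, for the route to C4, and sulfur at less substituted carbon, for the route to C5.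

Three things are open. How high is the barrier on each route? How far have the changing bonds come at each transition state? And how do the two products compare in energy with the starting molecules?

Take the route to C4. Sulfur arriving at this carbon gives a structure with lengths of 1.37 Å for C5-H6 and 2.46 Å for C4-S3 and 1.22 Å for O6-H6 at the transition state of the sulfur at more substituted carbon path. On the route to C5 the corresponding three bonds are at work, with the two alkyne carbons exchanged in their roles. Sulfur arriving at C5 gives a structure with lengths of 1.40 Å for C4-H6 and 2.38 Å for C5-S3 and 1.21 Å for O6-H6 at the transition state of the sulfur at less substituted carbon path.

Both routes start from the same two molecules, and the energies can now be set against one common zero. Unless something else is named, barriers are counted from the separated molecules and given in electronic energy, in the gas phase, at ωB97M-V/def2-TZVP//B3LYP-D3(BJ)/def2-SVP. How high, then, is each barrier? Going from the sulfur at more substituted carbon path to the sulfur at less substituted carbon path raises the barrier in electronic energy above the separated molecules at ωB97M-V/def2-TZVP//B3LYP-D3(BJ)/def2-SVP in the gas phase by 3.8 kcal/mol, from 14.0 kcal/mol to 17.8 kcal/mol. In the calculation, the sulfur at more substituted carbon path is favoured over the sulfur at less substituted carbon path, of the paths computed.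

What sets the two transition states apart? Answering that needs a measure of bond change. The bond orders are of Wiberg's kind, in the IAO basis, at B3LYP-D3(BJ)/def2-SVP. With that measure in hand, the two paths are about the same in the O6-H6 distance, the mean share of their change in bond order that the three forming and breaking bonds have made and the synchronicity, all at the transition state.

Where does the moving hydrogen stand between its old and new partners on each route? O6-H6 and C5-H6 are about equally far along at the transition state of the sulfur at more substituted carbon path, and at the transition state of the sulfur at less substituted carbon path, O6-H6 and C4-H6 are about equally far along. How does each transition state sit along its own path? The transition state is central in both paths.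

Now the energies of the two products. The reaction energy in electronic energy between the separate, relaxed molecules of the two sides at ωB97M-V/def2-TZVP//B3LYP-D3(BJ)/def2-SVP in the gas phase on the sulfur at less substituted carbon path, -26.3 kcal/mol, is higher than that on the sulfur at more substituted carbon path, -27.6 kcal/mol. A second pair of barriers from the calculation remains to be set beside the ones above: the barrier in electronic energy above the separated molecules at B3LYP-D3(BJ)/def2-SVP in the gas phase on the sulfur at more substituted carbon path, 7.8 kcal/mol, is lower than that on the sulfur at less substituted carbon path, 12.4 kcal/mol.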